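The step as drawn, `C[C:5](C)=[S+:8][O-:9].COC(C[C:6]#[CH:4])OC>>COC(C[C:6]1=[CH:4][C:5](C)(C)[S:8][O:9]1)OC`, puts two methyl groups on C5, which is doubly bonded to S8, and S8 carries O9. On the other partner C4 bears a hydrogen, while C6 bears a methylene group leading to a carbon with two methoxy groups. As drawn, from left to right, this step is a 1,3-dipolar cycloaddition of a sulfine (a thiocarbonyl oxide) to an alkyne. The new bonds are C5-C4 and O9-C6. C5-S8 drops to a single bond, and C4-C6 drops from a triple to a double bond. The product is a ring of five atoms.

From the structures one would expect the two methyl groups on C5 to add a cost as C4 approaches. The forecaster reasoned that the side chain on the alkyne would offer no strong polarisation to help. The forecaster thought alkynes poorer partners than alkenes for such a dipole. The forecaster judged sulfines to be only moderately reactive because their frontier gap seemed not narrow. For the overall energy, the forecaster argued that two new bonds in place of two pi bonds would drive the step down. The forecaster thought the weak sulfur-oxygen single bond and the lost ylide-like stabilisation at sulfur would work against that gain. The forecaster concluded that the step would be clearly exothermic.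

For the numbers, barriers are counted from the separated molecules; unless something else is named they are given in electronic energy, in the gas phase, at ωB97M-V/def2-TZVP//B3LYP-D3(BJ)/def2-SVP. The calculation finds a 21.4 kcal/mol barrier in electronic energy above the separated molecules at ωB97M-V/def2-TZVP//B3LYP-D3(BJ)/def2-SVP in the gas phase. The blind forecast of 23.0 kcal/mol for the barrier in electronic energy above the separated molecules at ωB97M-V/def2-TZVP//B3LYP-D3(BJ)/def2-SVP in the gas phase was 1.6 kcal/mol too high, which counts as a hit.

This is one figure for one saddle point, and the kind of energy can be varied. Next comes a 22.5 kcal/mol barrier in electronic energy with zero-point energy above the separated molecules at ωB97M-V/def2-TZVP//B3LYP-D3(BJ)/def2-SVP in the gas phase. After that stands a 21.9 kcal/mol barrier in enthalpy above the separated molecules at ωB97M-V/def2-TZVP//B3LYP-D3(BJ)/def2-SVP in the gas phase. The move to free energy brings a 36.0 kcal/mol barrier in free energy (harmonic, 1 atm) above the separated molecules at ωB97M-V/def2-TZVP//B3LYP-D3(BJ)/def2-SVP in the gas phase. The treatment of low modes gives a 36.6 kcal/mol barrier in free energy (low modes after Grimme, 1 atm) above the separated molecules at ωB97M-V/def2-TZVP//B3LYP-D3(BJ)/def2-SVP in the gas phase. The standard state of a free energy for a dissolved species is a concentration of unit molarity, where a gas is referred to a fixed pressure. On that footing the values are a 34.1 kcal/mol barrier in free energy (harmonic, 1 M) above the separated molecules at ωB97M-V/def2-TZVP//B3LYP-D3(BJ)/def2-SVP in the gas phase and a 34.7 kcal/mol barrier in free energy (low modes after Grimme, 1 M) above the separated molecules at ωB97M-V/def2-TZVP//B3LYP-D3(BJ)/def2-SVP in the gas phase.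

So far the count has begun at the separated molecules. The two partners also form a complex at the reactant end of the path, and that minimum offers a 27.7 kcal/mol barrier in electronic energy above the complex of the two partners at ωB97M-V/def2-TZVP//B3LYP-D3(BJ)/def2-SVP in the gas phase. From the same minimum the calculation has a 32.3 kcal/mol barrier in free energy (harmonic, 1 atm) above the complex of the two partners at ωB97M-V/def2-TZVP//B3LYP-D3(BJ)/def2-SVP in the gas phase. The distance between the two zeros can also be stated directly. Counted from the complex of the two partners the barrier in electronic energy at B3LYP-D3(BJ)/def2-SVP in the gas phase is 9.6 kcal/mol higher than counted from the separated molecules. Keep basis-set superposition in mind: with a double-zeta basis, partners that sit close use each other's basis functions, so the complex and the saddle point both come out a few kcal/mol too low relative to the separated molecules.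

The path ends with a reaction energy of -43.6 kcal/mol in electronic energy between the minima at the two ends of the path at ωB97M-V/def2-TZVP//B3LYP-D3(BJ)/def2-SVP in the gas phase. The two sides show a reaction energy of -49.9 kcal/mol in electronic energy between the separate, relaxed molecules of the two sides at ωB97M-V/def2-TZVP//B3LYP-D3(BJ)/def2-SVP in the gas phase. The blind forecast of -38.0 kcal/mol for the reaction energy in electronic energy between the separate, relaxed molecules of the two sides at ωB97M-V/def2-TZVP//B3LYP-D3(BJ)/def2-SVP in the gas phase was 11.9 kcal/mol too high.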